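We start with what the forecaster could see: the two structures, the bonds that change, the level and the medium. It could see no number of the calculation and no geometry of the saddle point. So let us put on the board what it had, the step as drawn: `CC[C:8](C)=[N+:7]=[N-:5].CC(=O)OC[C:9]#[C:6]C>>CC[C@:8]1(C)[N:7]=[N:5][C:6](C)=[C:9]1COC(C)=O`.

As drawn, from left to right, this step is a 1,3-dipolar cycloaddition of a diazo compound to an alkyne.

Partner A is `CC[C:8](C)=[N+:7]=[N-:5]`, which bears N5, N7 and C8, and partner B is `C[C:6]#[C:9]COC(C)=O`, which bears C6 and C9. In partner A, C8 carries an ethyl group and a methyl group, and it is drawn doubly bonded to N7. In partner B, C6 carries a methyl group and C9 carries an acetoxymethyl group, with a triple bond between these two carbons. Two bonds form, C8-C9 and N5-C6. The product ring holds five atoms: C8, N7, N5, C6 and C9. C8-N7 drops to a single bond, and C9-C6 is drawn double in the product.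

Now we follow the forecaster's reasoning from those drawings. The forecaster reasoned that the two alkyl groups would make C8 electron-rich and nucleophilic. It judged the alkyne to be only modestly activated. The forecaster thought that the ester group would exert a mild inductive pull from one carbon away. It concluded that neither partner would be strongly polarized, and it based its barrier on that. The forecaster expected the nucleophilic diazo carbon to drive the carbon-carbon bond ahead of the nitrogen-carbon bond. It also reasoned that the ethyl and methyl groups on C8 would lengthen the carbon-carbon distance somewhat. The forecaster expected a strongly exothermic step. It concluded that such a step, with both forming bonds still long, would have a transition state closer to the reactant complex than to the product.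

Now we turn to the calculation. How far apart are the reacting atoms at the saddle point? On the carbon side, the optimised structure has C8-C9 at 2.32 Å at the transition state.

The forecast of 2.25 Å for C8-C9 is 0.07 Å shorter than the calculated value and counts as a hit.

On the nitrogen side, the same structure has N5-C6 at 2.30 Å.

The forecast of 2.55 Å for N5-C6 is 0.25 Å longer than the calculated value.

What does it cost to reach this structure? Unless the sentence names something else, read every energy as electronic energy with zero-point energy at ωB97M-V/def2-TZVP on geometries from B3LYP-D3(BJ)/def2-SVP in the gas phase and every barrier as measured from the complex of the two partners. We first pull the saddle point apart into its two distorted partners and ask what each one costs. The electronic distortion energy of partner A at B3LYP-D3(BJ)/def2-SVP in the gas phase, 14.9 kcal/mol, is larger than that of partner B, 10.6 kcal/mol. The 14.9 kcal/mol of electronic energy to distort partner A, the 10.6 kcal/mol of electronic energy to distort partner B and the electronic interaction energy of -18.2 kcal/mol between them add up to the barrier of 7.3 kcal/mol in electronic energy above the separated molecules at B3LYP-D3(BJ)/def2-SVP in the gas phase. Which pair of frontier orbitals faces the narrower gap? The gap from the HOMO of partner B to the LUMO of partner A at B3LYP-D3(BJ)/def2-SVP, 6.1 eV, is larger than the gap from the HOMO of partner A to the LUMO of partner B at B3LYP-D3(BJ)/def2-SVP, 5.6 eV.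

Back on the convention we fixed, the step costs a 17.5 kcal/mol barrier in electronic energy with zero-point energy above the complex of the two partners at ωB97M-V/def2-TZVP//B3LYP-D3(BJ)/def2-SVP in the gas phase.

The blind forecast of 21.0 kcal/mol for the barrier in electronic energy with zero-point energy above the complex of the two partners at ωB97M-V/def2-TZVP//B3LYP-D3(BJ)/def2-SVP in the gas phase lies 3.5 kcal/mol over the calculated value.

Over the whole step we have a reaction energy that comes to -52.1 kcal/mol in electronic energy with zero-point energy between the minima at the two ends of the path at ωB97M-V/def2-TZVP//B3LYP-D3(BJ)/def2-SVP in the gas phase.

We come back to the geometry and ask how far the bonds have come. By bond order is meant the Wiberg bond order in the IAO basis, by charge the IAO charge, at B3LYP-D3(BJ)/def2-SVP. For scale, we write on the board C8-C9 at 1.51 Å at the product end of the path and N5-C6 at 1.44 Å. C8-C9 has made 26% of its change in bond order at the transition state, and N5-C6 has made 23% of its change in bond order. Taking the pair, on average the two forming bonds stand at 24% of their change in bond order. The bond order of C8-C9 at the transition state, 0.26, and that of N5-C6, 0.24, are about the same, and the calculation puts a synchronicity of 0.93 at the transition state on that pair. The bonds of the old partners stand with a C8-N7 bond order of 1.30 at the transition state, a C9-C6 bond order of 2.50 and an N7-N5 bond order of 2.26. Along the path the bonds change in one stage.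

The blind forecast that the transition state would be early holds: this is an early transition state.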